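Read the drawing first: `O(c1ccc(C(C)(C)C)cc1)c1cccc(-c2cnc(O)n2[CH:3]CCCC)c1.O=C(OC)[CH:7]=[CH2:4]>>C([CH:7][CH2:4][C@@H:3](CCCC)n1c(-c2cc(ccc2)Oc2ccc(cc2)C(C)(C)C)cnc1O)(OC)=O`. On the left, C3 carries one hydrogen, a butyl chain and a ring nitrogen. That ring has five atoms, two of them nitrogen, and it bears a hydroxy group and an aryl group. In the methyl acrylate, C4 is the bare methylene end of the alkene, and C7 carries the ester group. One new bond forms, C3-C4, and C4-C7 becomes a single bond. In the product the radical centre sits on C7, next to the ester group.

In kind, the step is an attack of a carbon radical on an alkene bearing an acceptor group.

The forecaster reasoned that the nitrogen lone pair would make the radical at C3 nucleophilic, and that the methyl acrylate would be a good partner for it. It expected the ring to stabilise the radical and the butyl chain and aryl group to hinder the attack, and both effects should raise the barrier. The forecaster assumed that the large substrate would bind the methyl acrylate firmly. It concluded that losing part of this binding would add to the barrier. The forecaster pictured a clearly exothermic step with an early transition state.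

The optimised transition state has C3-C4 at 2.29 Å at the transition state and C4-C7 at 1.36 Å in the transition structure. Beside these stand C4-C7 at 1.33 Å at the start of the path, along with C3-C4 of length 1.55 Å at the path's product end and C4-C7 at 1.48 Å at the end of the path. The blind guess of 2.31 Å for C3-C4 at the saddle came out 0.02 Å too long.

Now the energies: barriers start from the complex of both partners, as gas-phase electronic energy. The coordinates and energies stem from OrbMol v2, a neural network potential.

The calculation returns a barrier of 7.9 kcal/mol. The blind forecast of 9.0 kcal/mol for the barrier came out 1.1 kcal/mol too high. For the whole step the balance is a -17.9 kcal/mol reaction energy, from the first minimum to the last. A single arrangement and conformer of the partners was followed, and a lower one is not ruled out. The potential was built to copy ωB97M-V with def2-TZVPD. A hydrogen bond that is not drawn joins a hydroxyl hydrogen of the substrate to a carbonyl oxygen of the methyl acrylate at all three points.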